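What do the structures show as drawn? The reactant `N#[C:8][O:7][CH:5]1N[NH:2]1` is a three-membered ring of one carbon, C5, and two nitrogen atoms, each of which bears a hydrogen. One of these ring nitrogens is N2. Outside the ring, C5 carries the oxygen O7, and O7 carries the cyano group, whose carbon is C8. The product `N#[C:8][NH:2]N[CH:5]=[O:7]` is an open chain: the cyano group sits on N2, the two nitrogen atoms remain bonded to one another, and C5 is a formyl carbon with a double bond to O7.

Which bonds have to change? The ring bond N2-C5 breaks. The bond C8-O7 breaks as well, and the new bond N2-C8 forms, so the cyano group changes its place from oxygen to nitrogen. C5-O7 rises to a double bond. The four reacting atoms N2, C5, O7 and C8 make up a ring of four atoms at the transition state.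

What would one expect from the structures alone? The forecaster reasoned that the small ring makes N2-C5 a weak bond, one that should give way readily. The forecaster thought that C8-O7 has partial double-bond character and should therefore be costly to break. The forecaster concluded that N2-C5 would be the further changed of the two breaking bonds at the saddle point, and that it would be greatly stretched there while C8-O7 would be stretched by a smaller amount. On the barrier, the forecaster argued that the opening of the ring and the stable product should help, while the cost of breaking C8-O7 and the tight four-membered arrangement should count against it.

How long are the three bonds at the saddle point? The calculation gives lengths of 1.47 Å for N2-C5 and 1.62 Å for C8-O7 and 1.57 Å for N2-C8 at the transition state. On the ring bond: the forecast of 2.05 Å for N2-C5 came out 0.58 Å too long. On the bond from the cyano carbon to oxygen: the forecast of 1.80 Å for C8-O7 came out 0.18 Å too long.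

How far has each bond changed there? A word on the measures used: the bond orders are of Wiberg's kind, in the IAO basis and the charges are IAO charges, at B3LYP-D3(BJ)/def2-SVP on the data set's geometries. For the ring bond, N2-C5 stands at 17% of its change in bond order at the transition state. For the other breaking bond, C8-O7 stands at 45% of its change in bond order, and for the forming bond, N2-C8 stands at 60% of its change in bond order. The bond orders themselves can be set side by side: the bond order of C8-O7 at the transition state, 0.63, is smaller than that of N2-C5, 0.84. On the two breaking bonds: the blind forecast that N2-C5 would be further along than C8-O7 at the transition state does not hold: at the transition state, C8-O7 is further along than N2-C5. On the new bond and the ring bond: at the transition state, N2-C8 is further along than N2-C5.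

What of the bond that stays, C5-O7? The calculation finds a C5-O7 bond order of 1.10 at the transition state.

Where does the charge sit in the four-membered ring? The calculation puts O7 with a charge of -0.43 e and C5 with a charge of 0.30 e. The two atoms of the new bond are C8 with a charge of 0.21 e and N2 with a charge of -0.13 e.

Does the saddle point look like one side or the other? Over the three bonds, on average the three forming and breaking bonds stand at 41% of their change in bond order, and this is a central transition state.

How high is the barrier? For all energies, the level is B3LYP-D3/TZVP in the gas phase and the energies are given in electronic energy, unless something else is named; a barrier is counted from the reactant as the data set optimised it on its own. Bond orders and charges are ours, at B3LYP-D3(BJ)/def2-SVP on the geometries of the RGD1 data set; the energies are that set's own, at B3LYP-D3/TZVP; the set assigned the saddle point to this reaction with a trained classifier, and it reports no path followed from it at a DFT level. The data set lists this step in the opposite direction: the side told here as the reactant is the one that it lists as the product, and the barrier told here is counted from the data set's own energies of the saddle point and of that side. The calculation gives a barrier of 46.8 kcal/mol in electronic energy at B3LYP-D3/TZVP in the gas phase (above the reactant as the data set optimised it on its own). On this height: the blind forecast of 38.0 kcal/mol for the barrier in electronic energy at B3LYP-D3/TZVP in the gas phase (above the reactant as the data set optimised it on its own) came out 8.8 kcal/mol too low.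

How do the two sides compare? The calculation gives a reaction energy in electronic energy at B3LYP-D3/TZVP in the gas phase (between the molecules of the two sides, each as the data set optimised it on its own) that comes to -42.3 kcal/mol. For the way back it gives a reverse barrier in electronic energy at B3LYP-D3/TZVP in the gas phase (above the product as the data set optimised it on its own) that comes to 89.1 kcal/mol.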